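Start with the two molecules on the board: the diene `FC(F)(F)[C:2]([CH:4]=[CH2:7])=[CH2:5]` and the aldehyde `COC(=O)C[CH:9]=[O:1]`. What sits where? In the diene, a trifluoromethyl group sits on C2, the inner carbon. C2 is bonded directly to C5, a methylene end, and through C4 to C7, the other methylene end. In the aldehyde, C9 is double-bonded to O1, and its neighbour is a methylene joined to the ester group.

Which bonds can form? C9 and O1 must each find a diene end, and you can pair them in two ways. In the para pairing, drawn `FC(F)(F)[C:2]([CH:4]=[CH2:7])=[CH2:5].COC(=O)C[CH:9]=[O:1]>>COC(=O)C[C@@H:9]1[CH2:7][CH:4]=[C:2](C(F)(F)F)[CH2:5][O:1]1`, C7-C9 and C5-O1 form. In the meta pairing, drawn `FC(F)(F)[C:2]([CH:4]=[CH2:7])=[CH2:5].COC(=O)C[CH:9]=[O:1]>>COC(=O)C[C@@H:9]1[CH2:5][C:2](C(F)(F)F)=[CH:4][CH2:7][O:1]1`, C5-C9 and C7-O1 form. In both pairings C9-O1, C2-C5 and C4-C7 drop to single bonds and C2-C4 rises to a double bond. The names exo and endo split each pairing, which gives you four paths, and at each transition state the reacting atoms form a ring of six atoms.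

Which pairing should you pick from the drawing alone? The forecaster reasoned that the trifluoromethyl group would pull density from C2 and most strongly from C5, leaving C7 as the more nucleophilic diene end. C9 should then prefer C7 as the electrophilic end, and the oxygen should tolerate C5. The meta pairing would set C9 on the deactivated C5 and would join C7 to oxygen, a mismatch of polarities. The forecaster expected that both para paths would lie below both meta paths. And endo against exo? The forecaster reasoned that the ester-bearing chain could make a weak attractive contact with the diene in the endo shape, a contact that the exo shape would forfeit. The forecaster expected that endo would lie slightly below exo within each pairing, and that the split between pairings would be the larger one.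

For the energies, the setting, unless another is named: electronic energy, ωB97M-V/def2-TZVP//B3LYP-D3(BJ)/def2-SVP, the gas phase, with a barrier measured from the separated molecules. The blind forecast that the barriers would rise in the order the endo para path, the exo para path, the endo meta path and the exo meta path holds as far as the calculation tells them apart: in rising order of the barrier in electronic energy above the separated molecules at ωB97M-V/def2-TZVP//B3LYP-D3(BJ)/def2-SVP in the gas phase: the endo para path, 21.1 kcal/mol, and the endo meta path, 22.0 kcal/mol, and the exo para path, 22.0 kcal/mol, about the same; the exo meta path, 24.9 kcal/mol.

Now put the two endo paths side by side: the barrier in electronic energy above the separated molecules at ωB97M-V/def2-TZVP//B3LYP-D3(BJ)/def2-SVP in the gas phase of the endo meta path and that of the endo para path lie 0.9 kcal/mol apart, which counts as about the same. The endo para path and the endo meta path lie too close to name a winner. Turn next to the endo para path and the exo para path: the barrier in electronic energy above the separated molecules at ωB97M-V/def2-TZVP//B3LYP-D3(BJ)/def2-SVP in the gas phase of the exo para path and that of the endo para path lie 0.9 kcal/mol apart, which counts as about the same. And the exo meta path? In the calculation, the barrier in electronic energy above the separated molecules at ωB97M-V/def2-TZVP//B3LYP-D3(BJ)/def2-SVP in the gas phase of the exo meta path lies 3.8 kcal/mol above that of the endo para path.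

What do the four saddle points look like? Before you read them, one convention: bond orders are Wiberg bond orders in the IAO basis, at B3LYP-D3(BJ)/def2-SVP. On position along the path, the transition state is central in all four paths.

Take the para pairing, where C7-C9 and C5-O1 are forming. The endo para path shows lengths of 2.08 Å for C7-C9 and 1.96 Å for C5-O1 at the transition state of the endo para path, with a synchronicity of 0.95 at the transition state of the endo para path. The exo para path shows lengths of 2.08 Å for C7-C9 and 2.00 Å for C5-O1 at the transition state of the exo para path, with a synchronicity of 0.91 at the transition state of the exo para path.

Now the meta pairing, where C5-C9 and C7-O1 are forming. The endo meta path shows lengths of 2.06 Å for C5-C9 and 1.99 Å for C7-O1 at the transition state of the endo meta path, with a synchronicity of 0.92 at the transition state of the endo meta path. The exo meta path shows lengths of 2.10 Å for C5-C9 and 2.00 Å for C7-O1 at the transition state of the exo meta path, with a synchronicity of 0.92 at the transition state of the exo meta path.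

How far have the new bonds come at these points? For the para pairing, the two forming bonds have made 43% of their change in bond order on average at the transition state of the endo para path, and the two forming bonds have made 42% of their change in bond order on average at the transition state of the exo para path. For the meta pairing, the two forming bonds have made 43% of their change in bond order on average at the transition state of the endo meta path, and the two forming bonds have made 40% of their change in bond order on average at the transition state of the exo meta path.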